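`FC(F)(F)/[CH:7]=[CH:5]/[CH:1]=[CH2:9].Fc1c(F)c(F)c(C[CH:8]=[O:4])c(F)c1F`

Let us put the aldehyde on the board, `[O:4]=[CH:8]Cc1c(F)c(F)c(F)c(F)c1F`, and look at what sits on its reacting atoms. The carbonyl carbon C8 holds the oxygen O4, one hydrogen and a methylene, and that methylene leads to a benzene ring with five fluorine atoms on it. This aldehyde is the same in all four members.

Now the other partner. Each member brings a chain of four carbons with two double bonds. C7 is double-bonded to C5, C5 is joined to C1 by a single bond, and C1 is double-bonded to C9. C9 is a bare methylene end in every member, and all the variety sits on C7, at the other end of the chain. The trifluoromethyl member `[CH2:9]=[CH:1]/[CH:5]=[CH:7]/C(F)(F)F` has a carbon on C7 that bears three fluorine atoms. The nitro member `[CH2:9]=[CH:1]/[CH:5]=[CH:7]/[N+](=O)[O-]` has a nitrogen on C7, drawn with a formal positive charge, and one of its oxygens is drawn with a formal negative charge. The chloro member `[CH2:9]=[CH:1]/[CH:5]=[CH:7]/Cl` and the fluoro member `[CH2:9]=[CH:1]/[CH:5]=[CH:7]/F` each have a single halogen atom on C7. As drawn, then, we have two pairs: a halogen directly on C7, or a group of several atoms joined through carbon or nitrogen.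

Drawn out for the trifluoromethyl member, the step is `FC(F)(F)/[CH:7]=[CH:5]/[CH:1]=[CH2:9].Fc1c(F)c(F)c(C[CH:8]=[O:4])c(F)c1F>>Fc1c(F)c(F)c(C[C@H:8]2[C@H:7](C(F)(F)F)[CH:5]=[CH:1][CH2:9][O:4]2)c(F)c1F`. The same bonds change in each member. Two bonds form, C7-C8 and C9-O4. C8-O4 drops to a single bond, C7-C5 and C1-C9 each drop to a single bond, and C5-C1 rises to a double bond. The drawn product has a ring of six atoms: C8, C7, C5, C1, C9 and O4. The group that varies therefore ends up on a ring carbon next to C8, and C8 keeps its methylene and the fluorinated ring.

Before any number, let us hear the forecaster. The forecaster judged that the aldehyde would be an electron-poor partner. The forecaster reasoned that the reaction would go fastest with a high-lying occupied orbital on the diene. The forecaster argued that a nitro group would pull density out of the diene, and that it would leave C7 the poorest attacker of C8. The trifluoromethyl group should withdraw through its single bonds alone, so the forecaster expected it to deactivate the diene less than nitro would. The forecaster thought that the two halogens would pull density inductively and return some of it through their lone pairs. The forecaster argued that chlorine would raise the occupied orbital of the diene more than fluorine would, and that the inductive pull of fluorine would cancel part of its donation. The forecaster expected that the barriers would rise from chloro through fluoro and trifluoromethyl to nitro.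

Time for the calculation. Energies are given in electronic energy at ωB97M-V/def2-TZVP//B3LYP-D3(BJ)/def2-SVP in the gas phase and a barrier is counted from the separated molecules, unless something else is named. The members are compared by their exo transition states, and the endo ones are left out. As to the four barriers, the blind forecast that the barriers would rise in the order the chloro member, the fluoro member, the trifluoromethyl member and the nitro member does not hold: in rising order of the barrier in electronic energy above the separated molecules at ωB97M-V/def2-TZVP//B3LYP-D3(BJ)/def2-SVP in the gas phase: the nitro member, 24.5 kcal/mol; the trifluoromethyl member, 26.6 kcal/mol, and the chloro member, 26.7 kcal/mol, and the fluoro member, 27.3 kcal/mol, about the same. The spread comes to a range of 2.8 kcal/mol between the lowest and the highest value of the barrier in electronic energy above the separated molecules at ωB97M-V/def2-TZVP//B3LYP-D3(BJ)/def2-SVP in the gas phase in the series.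

What else moves from member to member? We take the energy of the whole step. In rising order of the reaction energy in electronic energy between the separate, relaxed molecules of the two sides at ωB97M-V/def2-TZVP//B3LYP-D3(BJ)/def2-SVP in the gas phase: the chloro member, -29.6 kcal/mol, and the fluoro member, -29.0 kcal/mol, about the same; the nitro member, -27.9 kcal/mol, and the trifluoromethyl member, -27.7 kcal/mol, about the same.

We turn to the transition state itself and ask how long the two forming bonds are. We take the carbon-carbon contact. In rising order of the length of C7-C8 at the transition state: the fluoro member, 2.10 Å; the chloro member, 2.15 Å; the trifluoromethyl member, 2.21 Å, and the nitro member, 2.22 Å, about the same. At the other terminus of the chain, in rising order of the length of C9-O4 at the transition state: the nitro member, 1.91 Å, and the trifluoromethyl member, 1.91 Å, about the same; the chloro member, 1.96 Å; the fluoro member, 2.00 Å.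

Lengths depend on the atoms involved, so we also want a measure of how far each bond has come, and bond orders are Wiberg bond orders in the IAO basis, at B3LYP-D3(BJ)/def2-SVP. On that measure, the transition state is central in all four members. We go through the members one at a time, in the same order as our drawings. C7-C8 has made 40% of its change in bond order at the transition state of the trifluoromethyl member, and C9-O4 has made 45% of its change in bond order. Put as a comparison, at the transition state of the trifluoromethyl member, C9-O4 and C7-C8 are about equally far along. Moving to the nitro group, C7-C8 has made 37% of its change in bond order at the transition state of the nitro member, and C9-O4 has made 45% of its change in bond order. With chlorine on C7, C7-C8 has made 42% of its change in bond order at the transition state of the chloro member, and C9-O4 has made 41% of its change in bond order. For this pair, C7-C8 and C9-O4 are about equally far along at the transition state of the chloro member. Fluorine on C7 remains, where C7-C8 has made 43% of its change in bond order at the transition state of the fluoro member, and C9-O4 has made 38% of its change in bond order.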